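`CC[C:6]#[N+:5][CH2-:8].C1CC1[N:2]=[CH2:4]>>CC[C:6]1=[N:5][CH2:8][N:2](C2CC2)[CH2:4]1`

`[CH:6]#[N+:5][CH2-:8].C1CC1[N:2]=[CH2:4]>>C1CC1[N:2]1[CH2:8][N:5]=[CH:6][CH2:4]1`

The two reactions shown share their class: either one, taken from left to right as drawn, is a 1,3-dipolar cycloaddition of a nitrile ylide to an imine.

Same in both: the imine partner on the left-hand side, with the cyclopropyl ring on N2 and C4 as the methylene end of its double bond to N2. The ylide skeleton is shared as well: C6 is triple-bonded to N5, N5 carries the formal plus charge, and N5 is single-bonded to C8, a methylene carbon with the formal minus charge. On the right-hand side of each reaction stands one molecule, a five-membered ring running C6, N5, C8, N2, C4 and back to C6. Two new bonds close that ring: C6-C4 forms and C8-N2 forms. C4-N2 drops to a single bond, and the triple bond of the ylide is a double bond in the ring. As drawn, no bond breaks outright, and both formal charges are gone on the right-hand side. The one changed group sits on C6: ethyl in the ethyl member, hydrogen in the hydrogen member. On both sides it stands directly on an atom whose bonds change: on the left-hand side on the triple-bonded carbon of the ylide, on the right-hand side on the ring carbon that holds the new bond to C4 and the double bond to N5.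

Both reaction energies are defined alike: the difference between the separate, relaxed molecules of the two sides, with the left-hand side subtracted; the level B3LYP-D3(BJ)/def2-SVP and electronic energy are common to the four reaction energies; two reaction energies within 1.0 kcal/mol of each other are too close to call; otherwise the more negative one is named as the lower; the same structures, those optimised in the gas phase, are used in both media.

The reaction energies in the gas phase are -63.7 kcal/mol (the ethyl member) and -61.7 kcal/mol (the hydrogen member), so that the ethyl member lies 2.0 kcal/mol lower.

In a conductor-like polarizable continuum model of toluene the reaction energy of the ethyl member is -62.8 kcal/mol and that of the hydrogen member -60.7 kcal/mol: the ethyl member is lower in reaction energy by 2.1 kcal/mol.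

Run the hydrogen member's reaction forwards and the ethyl member's backwards, on paper: the energy of that exchange is the hydrogen member's reaction energy less the ethyl member's.

As the medium changes, the ethyl member's reaction energy shifts by +0.9 kcal/mol, the hydrogen member's by +1.0 kcal/mol; that takes the difference from +2.0 kcal/mol to +2.1 kcal/mol: a change of 0.1 kcal/mol.

Within the class (41 counted pairs from 41 reactions), the median shift of a reaction energy is 0.9 kcal/mol in size, the median change of a difference 0.2 kcal/mol; eight in ten differences change by 0.3 kcal/mol or less; a lower member can be named in the gas phase in 35 pairs: in the conductor-like model of toluene the same member is lower in 35, the other in none, and the call is too close in none; this pair is one of the pairs counted for the class.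

If a further pair from the class is to be judged, carry the difference in the gas phase over unchanged; eight times out of ten the difference in the conductor-like model of toluene lies within 0.3 kcal/mol of that; the ranking is kept in 35 of 35 ranked pairs; a difference changes by 0.2 kcal/mol in the median, a reaction energy on its own shifts by 0.9 kcal/mol: at least twice as much; the 0.3 kcal/mol reflects how the differences scatter, not how accurate the continuum model is.

Carried over unchanged, this pair's difference would be off by 0.1 kcal/mol, within the 0.3 kcal/mol allowed; the ranking is the same both times: the ethyl member lies lower in the gas phase and in the conductor-like model of toluene.

How often such an estimate holds was counted on some computed cases of the class; for further cases it may hold less often.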